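Student: What happens to the bonds when this ring gives off carbon dioxide, and how high is the barrier?

Tutor: Let us begin with the groups at the reacting atoms, in the reaction as drawn: `O=[c:6]1[o:7][n:9][c:4](-[c:2]2ccc(C(F)(F)F)o2)[o:3]1>>O=[C:6]=[O:7].FC(F)(F)c1cc[c:2]([N:9]=[C:4]=[O:3])o1`. The step drawn here, read from left to right, is a loss of carbon dioxide from a dioxazolone to an isocyanate (the Lossen type).

The reactant holds two five-membered rings joined by the C2-C4 bond. The dioxazolone ring is made of C6, O7, N9, C4 and O3. C6 is its carbonyl carbon: it bears an oxygen outside the ring and is bonded to both ring oxygens, O7 and O3. O7 is bonded to N9, the one nitrogen of the ring, which bears no substituent. C4 stands between N9 and O3 and carries the furan ring through C2. C2 is a furan carbon next to the furan oxygen, and the other carbon beside that oxygen bears the trifluoromethyl group. None of the reacting atoms bears a hydrogen. No bond of the furan ring or of the trifluoromethyl group changes.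

Now the changes, all in the same step. Three bonds break: N9-O7, C6-O3 and C2-C4. One bond forms: C2-N9. With N9-O7 and C6-O3 gone, C6 leaves the ring with O7 and its carbonyl oxygen, and O7-C6 rises to a double bond in carbon dioxide. The furan carbon C2 now bears nitrogen in place of carbon: in the isocyanate `[O:3]=[C:4]=[N:9][c:2]1ccc(C(F)(F)F)o1`, N9 is bonded to C2 and to C4, and C4-O3 rises to a double bond.

Counted from the reactant at its lowest located minimum: electronic energies, gas phase, geometries from B3LYP-D3(BJ)/def2-SVP throughout. From B3LYP-D3(BJ)/def2-SVP to ωB97M-V/def2-TZVP this step's barrier goes from 40.8 kcal/mol to 43.6 kcal/mol: by +2.8 kcal/mol. Over 132 steps of the class, computed alike, that change has a median of +3.4 kcal/mol; its middle eight tenths run from +2.7 kcal/mol to +4.7 kcal/mol: this step lies inside that span. For a next step of this class computed alike: add the class's median to the barrier at B3LYP-D3(BJ)/def2-SVP and allow for 1.3 kcal/mol: so near the sum came to the barrier at ωB97M-V/def2-TZVP in eight of ten or more of these steps. Held against this step: the sum, 44.2 kcal/mol, lies 0.6 kcal/mol from the barrier at ωB97M-V/def2-TZVP, 43.6 kcal/mol: inside the allowance.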